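What happens to the atoms of this molecule when its ring closes, and how high is the barrier?

Start from the reaction as drawn: `COC[C:3]#[N+:1][N-:5][C:6](c1ccccc1)=[O:2]>>COC[c:3]1[n:1][n:5][c:6](-c2ccccc2)[o:2]1`. As drawn, from left to right, this step is a ring closure of an N-acyl nitrile imine to a 1,3,4-oxadiazole.

Begin with the groups on the reacting atoms. C3 bears a methoxymethyl group: a methylene carbon joined to C3, then an ether oxygen, then a methyl group. C6 bears a phenyl ring, and with O2 it forms the benzoyl group on N5. These two groups are the only substituents on the reacting atoms. N1, N5 and O2 carry no other group, and no hydrogen sits on any of the five.

Those five atoms make an open chain, in the order C3, N1, N5, C6, O2. C3 is tied to N1 by a triple bond, N1 is joined to N5, N5 is joined to C6 by a single bond, and C6 has a double bond to O2. N1 carries a positive formal charge and N5 a negative one, which leaves the molecule neutral overall. The ends of the chain are C3 and O2, and in the reactant no bond joins them.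

Now read across the arrow. C3-O2 forms, and this new bond joins the two ends of the chain. No bond breaks. The remaining changes are changes of order. C3-N1 drops to a double bond. N5-C6 rises to a double bond. C6-O2 drops to a single bond. No bond of the methoxymethyl group or of the phenyl ring stands among those that change.

The product holds a new five-membered ring of two carbons, two nitrogens and one oxygen, and it is drawn without formal charges. O2 now stands between C3 and C6, while C3 keeps the methoxymethyl group and C6 keeps the phenyl ring.

B3LYP-D3(BJ)/def2-SVP for energies, geometries and harmonic frequencies alike, an ideal gas at 298.15 K and 1 atm; in this class one molecule passes through the saddle point, and barriers count from the reactant at its lowest located minimum. A Gibbs free energy of activation adds to the electronic barrier the changes in zero-point energy, thermal enthalpy and, times minus the temperature, entropy. In electronic energy 7.0 kcal/mol, in free energy 7.0 kcal/mol: this reaction's correction comes to 0.0 kcal/mol. 97 reactions of the class are counted: their median correction is +0.8 kcal/mol, and four of five run from +0.4 kcal/mol to +1.4 kcal/mol; here it lies under that range. Among these reactions a correction of +0.8 kcal/mol brought the electronic barrier to the one in free energy, within a margin of 0.6 kcal/mol, in at least four cases in five. Here: 7.8 kcal/mol by the sum, 7.0 kcal/mol by the calculation: 0.8 kcal/mol apart, outside the margin.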